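How far along its path does the saddle point of this step lie, and does that go with the other steps of its kind?

Let us begin at the reactant end of the path, before any bond has started to change, and read the structures as they are drawn: `O=c1o[cH:5][c:9](C(F)(F)F)[cH:2][cH:6]1.c1coc([C:7]#[CH:1])c1>>O=C1O[C@H:5]2[C:9](C(F)(F)F)=[CH:2][C@@H:6]1[CH:1]=[C:7]2c1ccco1`. As drawn, from left to right, this step is a Diels-Alder reaction of a 2-pyrone with an alkyne.

The left-hand molecule holds a six-membered ring of five carbons and one oxygen. Walk round it from the ring oxygen: C5, which bears a hydrogen; C9, which bears the trifluoromethyl group; C2 and C6, each with a hydrogen; and then the carbonyl carbon, which closes the ring back to the oxygen. The four labelled atoms thus make an unbroken chain of carbons with C5 and C6 at its two ends. C5 has the ring oxygen as its neighbour, and C6 has the carbonyl carbon. The other molecule is an alkyne with two different ends. C1 is the terminal carbon and bears a hydrogen. C7 bears a furan ring, joined through the furan carbon next to the furan oxygen.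

Now pair the ends. Two bonds form: C6-C1 and C5-C7. So the hydrogen-bearing end of the alkyne goes to the carbon beside the carbonyl group, and the furan-bearing end goes to the carbon beside the ring oxygen, which is also next to the carbon with the trifluoromethyl group. The bonds of the chain change as well. C9-C5 drops to a single bond. C6-C2 drops to a single bond. C2-C9 rises to a double bond. C1-C7 drops from a triple to a double bond.

The product can be read off from this. A new six-membered ring of carbons runs through C5, C9, C2, C6, C1 and C7, with its double bonds at C2-C9 and C1-C7. The oxygen and the carbonyl group now span C5 and C6 as a lactone bridge. C5 keeps its hydrogen and has the oxygen, C9 and C7 as neighbours. C6 keeps its hydrogen and has the carbonyl carbon, C2 and C1 as neighbours. The trifluoromethyl group stays on C9, and the furan ring stays on C7.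

Counted from the complex of the two partners, the energies are electronic, at B3LYP-D3(BJ)/def2-SVP in the gas phase; how far a bond has come is measured by the share made of its change in Wiberg bond order from end to end of the path. This step's barrier is 25.1 kcal/mol and its reaction energy -31.9 kcal/mol. The saddle point in numbers: C6-C1 2.22 Å (bond order 0.34) and C5-C7 2.24 Å (bond order 0.32). There the two forming bonds have come 33% of their way on the mean; in its class, 157 steps computed alike, the median is 33% and eight of ten lie between 31% and 35%: this step lies inside that span. Of these steps the half with a reaction energy of -31.9 kcal/mol or under has its saddle points at a median of 32%, the other half at 34%: in this class the bonds have come less far at the saddle points of the more downhill steps; this step is of the more downhill half. Three classes, computed alike and ordered by their median reaction energies, each with that median and, behind it, the median of how far the bonds have come at its saddle points: 39 steps of the kind a [2+2] cycloaddition of a ketene with an alkyne to a cyclobutenone: -40.0 kcal/mol, 42%; this step's own class, 157 steps: -31.9 kcal/mol, 33%; 65 steps of the kind a sulfoxide syn elimination: +1.2 kcal/mol, 50%. In this step's class the bonds have come within 2 points of the class's median in eight of ten or more of the steps: so much to allow for on a next step of the class; less far the more downhill that next step is. At the more reliable ωB97M-V/def2-TZVP the median reaction energy for the sulfoxide syn elimination would be about +10 kcal/mol in place of +1.2 kcal/mol.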